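I need the bonds made and broken in `Cl[C:7]1=[CH:1]C[CH:2]=[CH:5]1.C/[N:8]=[CH:6]/c1cccnc1>>C[N:8]1[C@@H:1]2C[C@@H:2]([CH:5]=[C:7]2Cl)[C@H:6]1c1cccnc1`. Two bonds form: C2-C6 and C1-N8. Nothing on the left is cut apart; each bonded pair of atoms stays joined. C6-N8 drops to a single bond. C7-C1 drops to a single bond, and so does C2-C5. C5-C7 rises to a double bond.

Now I read the partners. The five-membered ring carries chlorine on C7. C1 and C2 are the ends of its diene, and the ring methylene joins them. In the other molecule, C6 carries the pyridine ring and N8 carries the methyl group. The step drawn here, read from left to right, is a hetero-Diels-Alder reaction of a diene with a heterodienophile.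

Next I fix the geometry. The saddle point and the minima on both sides were optimised at B3LYP-D3(BJ)/def2-SVP. Every other level is a single point on those geometries. At the saddle point, the reacting atoms C1, C7, C5, C2, C6 and N8 form a ring of six atoms, and the transition state is endo.

Two questions are open. How high is the barrier? How far does that number differ from level to level? Energies are given in electronic energy at B3LYP-D3(BJ)/def2-SVP in the gas phase and a barrier is counted from the separated molecules, unless something else is named.

I start with the geometry's own level, where the calculation gives a barrier that comes to 20.0 kcal/mol in electronic energy above the separated molecules at B3LYP-D3(BJ)/def2-SVP in the gas phase. Now the single points, one name at a time. The opening entry is a barrier that comes to 32.9 kcal/mol in electronic energy above the separated molecules at B3LYP/def2-SVP//B3LYP-D3(BJ)/def2-SVP in the gas phase. Then I write down a barrier that comes to 23.4 kcal/mol in electronic energy above the separated molecules at M06-2X/6-311+G(d,p)//B3LYP-D3(BJ)/def2-SVP in the gas phase. Beside it I place a barrier that comes to 21.3 kcal/mol in electronic energy above the separated molecules at PBE0-D3(BJ)/def2-TZVP//B3LYP-D3(BJ)/def2-SVP in the gas phase. I close the row with a barrier that comes to 28.3 kcal/mol in electronic energy above the separated molecules at ωB97X-D/def2-TZVP//B3LYP-D3(BJ)/def2-SVP in the gas phase.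

Now the two ends of the step, product against reactants. I take the same order of levels. The optimised minima yield a reaction energy of -13.9 kcal/mol in electronic energy between the separate, relaxed molecules of the two sides at B3LYP-D3(BJ)/def2-SVP in the gas phase. The next entry is a reaction energy of -2.6 kcal/mol in electronic energy between the separate, relaxed molecules of the two sides at B3LYP/def2-SVP//B3LYP-D3(BJ)/def2-SVP in the gas phase. Then comes a reaction energy of -15.6 kcal/mol in electronic energy between the separate, relaxed molecules of the two sides at M06-2X/6-311+G(d,p)//B3LYP-D3(BJ)/def2-SVP in the gas phase. After that I note a reaction energy of -17.1 kcal/mol in electronic energy between the separate, relaxed molecules of the two sides at PBE0-D3(BJ)/def2-TZVP//B3LYP-D3(BJ)/def2-SVP in the gas phase. The row ends with a reaction energy of -14.0 kcal/mol in electronic energy between the separate, relaxed molecules of the two sides at ωB97X-D/def2-TZVP//B3LYP-D3(BJ)/def2-SVP in the gas phase.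

One task remains. I set each single-point barrier against the geometry's own level, one at a time, in the order I used above. In electronic energy in the gas phase, the change from B3LYP-D3(BJ)/def2-SVP to B3LYP/def2-SVP//B3LYP-D3(BJ)/def2-SVP raises the barrier, counted from the separated molecules, by 12.9 kcal/mol. Next, in electronic energy in the gas phase, the change from B3LYP-D3(BJ)/def2-SVP to M06-2X/6-311+G(d,p)//B3LYP-D3(BJ)/def2-SVP raises the barrier, counted from the separated molecules, by 3.4 kcal/mol. For the third single point, in electronic energy in the gas phase, the change from B3LYP-D3(BJ)/def2-SVP to PBE0-D3(BJ)/def2-TZVP//B3LYP-D3(BJ)/def2-SVP raises the barrier, counted from the separated molecules, by 1.3 kcal/mol. Finally, in electronic energy in the gas phase, the change from B3LYP-D3(BJ)/def2-SVP to ωB97X-D/def2-TZVP//B3LYP-D3(BJ)/def2-SVP raises the barrier, counted from the separated molecules, by 8.3 kcal/mol.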